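Which bonds have to be made and broken in `C/[C:2](c1cccc([N+](=O)[O-])c1)=[S+:3]\[O-:1].CC(=O)[C:4]#[CH:9]>>CC(=O)[C:4]1=[CH:9][C@:2](C)(c2cccc([N+](=O)[O-])c2)[S:3][O:1]1`? Look at the two ends of each new bond. Two bonds form, C2-C9 and O1-C4, and as drawn no bond breaks outright. C2 carries the methyl group and the nitrophenyl ring, O1 carries the formal negative charge and S3 the formal positive one. On the other partner, C4 carries the acetyl group and C9 carries a hydrogen. C2-S3 drops to a single bond. C4-C9 is a triple bond on the left and a double bond on the right, where C2, S3, O1, C4 and C9 stand in a five-membered ring. The step drawn here, read from left to right, is a 1,3-dipolar cycloaddition of a sulfine (a thiocarbonyl oxide) to an alkyne.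

Where does the path run between those two ends? The saddle point was located with B3LYP-D3(BJ)/def2-SVP in gas phase, and there the reacting atoms form a ring of five atoms. The minima on both sides were optimised at that same level. Every other level you meet here is a single point on those structures. So ask two things. What does a change of level do to the barrier, and what barrier stands at each level?

Energies are given in electronic energy at B3LYP-D3(BJ)/def2-SVP in the gas phase, unless something else is named, and a barrier is counted from the separated molecules. Start with the basis set alone: set against B3LYP-D3(BJ)/def2-SVP, B3LYP-D3(BJ)/def2-TZVP//B3LYP-D3(BJ)/def2-SVP raises the barrier, counted from the separated molecules, by 7.5 kcal/mol, both in electronic energy in the gas phase. And the level with another functional and another basis set? Set against B3LYP-D3(BJ)/def2-SVP, M06-2X/6-31G(d)//B3LYP-D3(BJ)/def2-SVP raises the barrier, counted from the separated molecules, by 3.2 kcal/mol, both in electronic energy in the gas phase.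

Now, how high is the barrier itself at each of them? Keeping the structures of the saddle point and of the minima on both sides as B3LYP-D3(BJ)/def2-SVP gave them, the barrier in electronic energy above the separated molecules in the gas phase is 8.2 kcal/mol at B3LYP-D3(BJ)/def2-SVP, 15.7 kcal/mol at B3LYP-D3(BJ)/def2-TZVP and 11.4 kcal/mol at M06-2X/6-31G(d).

What about the whole reaction, from the two separate molecules to the ring? Take the levels in the same order. The geometry's own level gives a reaction energy in electronic energy between the separate, relaxed molecules of the two sides at B3LYP-D3(BJ)/def2-SVP in the gas phase that comes to -62.1 kcal/mol. Next you have a reaction energy in electronic energy between the separate, relaxed molecules of the two sides at B3LYP-D3(BJ)/def2-TZVP//B3LYP-D3(BJ)/def2-SVP in the gas phase that comes to -43.7 kcal/mol. The third entry is a reaction energy in electronic energy between the separate, relaxed molecules of the two sides at M06-2X/6-31G(d)//B3LYP-D3(BJ)/def2-SVP in the gas phase that comes to -66.7 kcal/mol.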